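`N#Cc1ccc(-c2nc3sc(Cl)cn3c2[CH:5]=[O:8])cc1.[FeH2:6]<-1<-2(<-[NH:4](CC[P:3]2(C(C)C)C(C)C)CC[P:2]1(C(C)C)C(C)C)<-[C-]#[O+]`

The organic partner is an imidazothiazole carbaldehyde: its aldehyde carbon C5, with oxygen O8, is bonded to the imidazole ring beside the ring-fusion nitrogen, and the fused ring also carries a chlorine and a cyanophenyl group. This aldehyde meets an iron dihydride pincer complex in the step: `N#Cc1ccc(-c2nc3sc(Cl)cn3c2[CH:5]=[O:8])cc1.[FeH2:6]<-1<-2(<-[NH:4](CC[P:3]2(C(C)C)C(C)C)CC[P:2]1(C(C)C)C(C)C)<-[C-]#[O+]>>[FeH+:6]<-1<-2(<-[C-]#[O+])<-[P:3](CC[NH:4]2CC[P:2]1(C(C)C)C(C)C)(C(C)C)C(C)C.N#Cc1ccc(-c2nc3sc(Cl)cn3c2[CH2:5][O-:8])cc1`. A neural network potential named OrbMol v2 gave both geometries and energies. At the start the two molecules form a single complex. At the start Fe6 holds carbon monoxide and an amine pincer with two diisopropylphosphino arms. The metal also carries the hydrides H6a and H6b, and the amine nitrogen N4 carries H4. In the drawing C5-H6a forms while Fe6-H6a breaks. The change drawn is a hydride transfer from iron to a carbonyl carbon, which gives an ion pair. The drawing leaves it out, but at the end H6a is still held by Fe6 as well. The other steps of the cycle were not calculated. H4 stays on N4, and at the end it holds O8 in an ion pair, and its own move was not followed.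

The forecaster had the drawing, the kind of step, the method and a note on the starting form, but no number. The forecaster took the hydrides, held opposite each other on iron, as the key feature, and it reasoned that each pushed so strongly on the other that H6a was weakly held and very hydridic. It judged that the carbon monoxide drew away some density while the electron-rich phosphino arms and the neutral amine kept the metal rich enough to release H6a easily. It also rated the acceptor as favourable, reasoning that the fused ring with its chlorine and cyanophenyl group was electron-poor and made C5 electrophilic, probably wrongly for this π-rich ring, and it mistakenly held that the ring spread the charge building on O8, though C5 becomes saturated and cuts off that conjugation. It expected H4 to hydrogen-bond to O8 from the start, to tighten through the step and to pre-organise the pair, with H6b helping the cationic iron. The forecaster therefore expected a low barrier, the main cost being charge separation in the gas phase with nothing around the pair to help. It reasoned that the new carbon-hydrogen bond and the strong hydrogen bond almost repaid that separation, leaving the ion pair slightly uphill, as O8 left the empty iron site unfilled. From a low barrier and a level profile it inferred a fairly early to midway saddle point, with C5-H6a still long and Fe6-H6a only modestly stretched.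

Now the results. The complex was taken as a singlet throughout. OrbMol v2 approximates ωB97M-V/def2-TZVPD, and a small network taught at that level on like steps corrected the electronic energies. Zero-point energy is not part of the electronic energies, while a hydrogen moves in this step. Barriers are counted from the first minimum, in gas-phase electronic energy. The step climbs a 3.6 kcal/mol barrier. A single arrangement and conformer of the partners was followed, and a lower one is not ruled out. The second minimum sits 2.4 kcal/mol below the first, leaving a barrier that comes to 6.0 kcal/mol for the way back. The forecast of 8.0 kcal/mol for the barrier came out 4.4 kcal/mol too high, and for the end minus the start the forecast stood at 3.0 kcal/mol, 5.4 kcal/mol too high.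

How far has H6a travelled? At the transition state C5-H6a reads 1.60 Å, and Fe6-H6a reads 1.62 Å at the saddle. The guess for C5-H6a in the transition structure, 1.72 Å, was 0.12 Å too long, and the guess of 1.63 Å for Fe6-H6a in the transition structure proved 0.01 Å too long. The carbonyl and the amine complete the picture: at the saddle point O8-C5 measures 1.26 Å, and at the saddle point N4-H4 stands at 1.03 Å. O8···H4 is 1.82 Å in the transition state. The remaining iron contacts are these: at the saddle point Fe6-P3 is 2.20 Å, and Fe6-P2 comes to 2.21 Å at the saddle point. Fe6-H6b is 1.56 Å in the transition state. Bond lengths at the start and the end are left out, as too few were checked.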